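What did the forecaster think on seeing the structures? The forecaster reasoned that two pi bonds would be traded for two sigma bonds in a small fused bicycle, so that the product should lie above the reactant in energy. It mistakenly took a closure of this kind to be forbidden by orbital symmetry (the all-suprafacial mode is, but the suprafacial-antarafacial mode is thermally allowed), and so reasoned that the saddle point should be twisted and the two closures should be uneven.

What do the drawn structures themselves say? The reactant is `C[C:3](=[C:9](C)C)/[CH:2]=[CH:7]\O`, a chain of four labelled carbons, C9, C3, C2 and C7. C9 bears two methyl groups, C3 bears one, and C7 bears the hydroxy group. The product is `C[C:3]12[C:9](C)(C)[CH:2]1[CH:7]2O`. Between the two pictures, C3-C7 forms and C9-C2 forms. C3-C9 drops to a single bond, and C7-C2 drops to a single bond as well. The four reacting atoms make a ring of four at the transition state.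

Which of the two new bonds did the forecaster expect to be the shorter at the saddle point? The forecaster argued that the methyl groups on C9 would get in the way of the closure onto C2. It thought that C9 could stay behind as an alkyl-stabilised, radical-like centre. The forecaster reasoned that the lone pair of the hydroxy group on C7 would support the partly made bond to C3. It therefore expected C3-C7 to be the shorter contact and C9-C2 the longer one.

How far along, and how high? The forecaster reasoned that a product so high in energy should make the transition state late. It expected the barrier to be made up of the cost of building the bicycle and the intrinsic cost of the closure that it took to be forbidden.

The saddle point and the energies are the RGD1 data set's: electronic energies at B3LYP-D3/TZVP in the gas phase, each side as the set optimised it. The set assigned the saddle point to this reaction with a trained classifier and reports no path followed from it at a DFT level. Bond orders (Wiberg, IAO basis) and IAO charges are ours, at B3LYP-D3(BJ)/def2-SVP on the set's geometries.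

What does the saddle point look like? The calculation gives C3-C7 at 1.57 Å and C9-C2 at 2.27 Å at the transition state. In bond orders, the bond order of C3-C7 at the transition state, 0.82, is larger than that of C9-C2, 0.48. The two former double bonds appear as C3-C9 with a bond order of 1.28 at the transition state and C7-C2 with a bond order of 1.11.

How far has each new bond come? On the shares of change: C3-C7 has made 88% of its change in bond order, and C9-C2 has made 50% of its change in bond order. Over both, the two forming bonds have made 69% of their change in bond order on average.

Where does the charge sit? Among the four ring atoms the calculation gives C2 with a charge of -0.33 e and C9 with a charge of 0.10 e.

How high is the climb? The calculation gives a 72.9 kcal/mol barrier above the reactant. For the two sides it gives a reaction energy of 29.9 kcal/mol. For the way back there is a reverse barrier of 43.1 kcal/mol above the product.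

What became of each item? On the position of the transition state: the blind forecast that the transition state would be late holds: the transition state is late. On the contact at the hydroxy-bearing carbon: the blind forecast of 2.05 Å for C3-C7 at the transition state is 0.48 Å longer than the calculated value. On the contact at the dimethyl-bearing carbon: the forecast of 2.30 Å for C9-C2 is 0.03 Å longer than the calculated value and counts as a hit. On the height: the blind forecast of 60.0 kcal/mol for the barrier lies 12.9 kcal/mol under the calculated value.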